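Notes to self on the carbamoyl shift in `[H]/N=C(/N)N(C)C(N)=O`, going to `C/N=C(\N)NC(N)=O`. What the forecaster had in hand: the two drawn structures, the list of bonds that change, the method and the medium. What it lacked: every number of the calculation.

The labelled reaction is `[H]/[N:6]=[C:3](/N)[N:2](C)[C:4](N)=O>>C/[N:2]=[C:3](\N)[NH:6][C:4](N)=O`. Reading it off the drawing: C4 is the carbonyl carbon, carrying an oxygen and an amino group. In the reactant C4 is bonded to N2, which also carries the methyl group. N6 is the imino nitrogen on C3, and C3 holds one further amino group. In the product C4 is bonded to N6. So C4-N6 forms and N2-C4 breaks. N2-C3 rises to a double bond, and C3-N6 drops to a single bond. The reacting atoms N6, C3, N2 and C4 form a ring of four atoms at the transition state.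

Now the forecast. The forecaster pictured C4 bridging the two nitrogens, with the lone pair of N6 attacking the carbonyl carbon. It reasoned that the exchange of one nitrogen for the other on C4 should leave the two sides close in energy. The forecaster concluded that the transition state should therefore be central, with two partial bonds of like length. It expected the breaking bond to be the shorter of the two, since the forecaster thought the leaving nitrogen would still be held more tightly. On the barrier, the forecaster argued that the small ring and the lost conjugation of the carbonyl group would cost energy. It reasoned that nucleophilic guanidine nitrogens and a tolerable leaving nitrogen should keep that cost from becoming prohibitive.

Then the calculation, geometry before energies. The saddle point shows lengths of 1.75 Å for C4-N6 and 1.72 Å for N2-C4 at the transition state. For what comes next, charges are IAO charges and bond orders are Wiberg bond orders in the IAO basis, at B3LYP-D3(BJ)/def2-SVP on the data set's geometries. The calculation gives C4-N6 with a bond order of 0.57 at the transition state and N2-C4 with a bond order of 0.56. The two bonds of the guanidine core come out as N2-C3 with a bond order of 1.42 and C3-N6 with a bond order of 1.27. On how far each has come: C4-N6 has made 53% of its change in bond order, and N2-C4 has made 49% of its change in bond order. The calculation also gives a synchronicity of 0.96 at the transition state. The charges are 0.52 e on C4 at the transition state, -0.25 e on N2 and -0.50 e on N6.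

For the energies a convention is needed: energies are given in electronic energy at B3LYP-D3/TZVP in the gas phase, unless something else is named, and a barrier is counted from the reactant as the data set optimised it on its own. The energies are the RGD1 data set's own, at B3LYP-D3/TZVP; the set assigned the saddle point to this reaction with a trained classifier and reports no path followed from it at a DFT level; bond orders and charges are ours, at B3LYP-D3(BJ)/def2-SVP on the data set's geometries. The calculation gives a 41.0 kcal/mol barrier in electronic energy at B3LYP-D3/TZVP in the gas phase (above the reactant as the data set optimised it on its own). Between the two sides it gives a reaction energy of -4.1 kcal/mol in electronic energy at B3LYP-D3/TZVP in the gas phase (between the molecules of the two sides, each as the data set optimised it on its own). At this level the calculation puts the product further below the reactant than the forecast of two sides close in energy suggested. For the way back it gives a reverse barrier of 45.2 kcal/mol in electronic energy at B3LYP-D3/TZVP in the gas phase (above the product as the data set optimised it on its own).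

Verdicts, item by item. On the forming bond: the blind forecast of 1.90 Å for C4-N6 at the transition state came out 0.15 Å too long, which counts as a hit. On the breaking bond: the forecast of 1.75 Å for N2-C4 came out 0.03 Å too long, which counts as a hit. On where the saddle point lies: the blind forecast that the transition state would be central holds: the transition state is central. On the height: the blind forecast of 32.0 kcal/mol for the barrier in electronic energy at B3LYP-D3/TZVP in the gas phase (above the reactant as the data set optimised it on its own) came out 9.0 kcal/mol too low.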